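As drawn, `CC[C:7](C)=[C:2]=O.CC(C)C=[C:6]=[O:1]>>CC[C@@:7]1(C)[C:2](=O)[O:1]/[C:6]1=C\C(C)C` has an ethyl and a methyl group on C7, the terminal carbon of the first ketene, whose central carbon C2 bears an oxygen. In the second ketene, the carbon next to C6 carries an isopropyl group and a hydrogen, and C6 bears O1. The product holds a four-membered ring of C7, C2, O1 and C6. In that ring, C7 keeps the ethyl and methyl groups, C2 is a carbonyl carbon, and C6 has a double bond out of the ring to the carbon with the isopropyl group. Two bonds form, C7-C6 and C2-O1. C7-C2 drops to a single bond, and so does C6-O1. The step drawn here, read from left to right, is a [2+2] cycloaddition of two ketenes to a 4-alkylidene beta-lactone (the diketene type).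

The saddle point of this step and the minima on both sides were optimised at B3LYP-D3(BJ)/def2-SVP, and every other level in this discussion is a single point on those geometries. Three matters stay open. How far does the barrier differ from level to level? What does the dispersion term do to it? And what reaction energy does each level assign to the step? The level is B3LYP-D3(BJ)/def2-SVP in the gas phase and the energies are given in electronic energy, unless something else is named; a barrier is counted from the separated molecules.

Take first the level that differs in two things: the basis set, and the absence of the dispersion term. Going from B3LYP-D3(BJ)/def2-SVP to B3LYP/6-31G(d)//B3LYP-D3(BJ)/def2-SVP, in electronic energy in the gas phase, raises the barrier, counted from the separated molecules, by 5.8 kcal/mol. What of the dispersion term alone, with the basis set held? At B3LYP-D3(BJ)/def2-SVP, in electronic energy, the D3(BJ) dispersion term lowers the barrier, counted from the separated molecules, by 6.7 kcal/mol. Keeping that term and changing only the basis set comes next. Going from B3LYP-D3(BJ)/def2-SVP to B3LYP-D3(BJ)/6-31G(d)//B3LYP-D3(BJ)/def2-SVP, in electronic energy in the gas phase, moves the barrier, counted from the separated molecules, by 0.9 kcal/mol, which counts as about the same. Two levels remain, each with another functional and another basis set. Going from B3LYP-D3(BJ)/def2-SVP to M06-2X/6-311+G(d,p)//B3LYP-D3(BJ)/def2-SVP, in electronic energy in the gas phase, raises the barrier, counted from the separated molecules, by 1.4 kcal/mol. One level is left. Going from B3LYP-D3(BJ)/def2-SVP to PBE0-D3(BJ)/def2-TZVP//B3LYP-D3(BJ)/def2-SVP, in electronic energy in the gas phase, lowers the barrier, counted from the separated molecules, by 1.6 kcal/mol.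

These were the shifts; the barriers themselves stand in the same order, behind the value at the geometry's own level. For this one saddle point, the barrier in electronic energy above the separated molecules in the gas phase, always with the saddle point and the minima on both sides as optimised at B3LYP-D3(BJ)/def2-SVP, comes to 15.1 kcal/mol at B3LYP-D3(BJ)/def2-SVP, 20.8 kcal/mol at B3LYP/6-31G(d), 21.8 kcal/mol at B3LYP/def2-SVP, 14.1 kcal/mol at B3LYP-D3(BJ)/6-31G(d), 16.5 kcal/mol at M06-2X/6-311+G(d,p) and 13.4 kcal/mol at PBE0-D3(BJ)/def2-TZVP.

Now the reaction energies, in that order again. The step carries a -34.2 kcal/mol reaction energy in electronic energy between the separate, relaxed molecules of the two sides at B3LYP-D3(BJ)/def2-SVP in the gas phase. The first two single points give a -29.6 kcal/mol reaction energy in electronic energy between the separate, relaxed molecules of the two sides at B3LYP/6-31G(d)//B3LYP-D3(BJ)/def2-SVP in the gas phase and a -28.5 kcal/mol reaction energy in electronic energy between the separate, relaxed molecules of the two sides at B3LYP/def2-SVP//B3LYP-D3(BJ)/def2-SVP in the gas phase. Next stand a -35.3 kcal/mol reaction energy in electronic energy between the separate, relaxed molecules of the two sides at B3LYP-D3(BJ)/6-31G(d)//B3LYP-D3(BJ)/def2-SVP in the gas phase and a -33.0 kcal/mol reaction energy in electronic energy between the separate, relaxed molecules of the two sides at M06-2X/6-311+G(d,p)//B3LYP-D3(BJ)/def2-SVP in the gas phase. The last single point yields a -36.6 kcal/mol reaction energy in electronic energy between the separate, relaxed molecules of the two sides at PBE0-D3(BJ)/def2-TZVP//B3LYP-D3(BJ)/def2-SVP in the gas phase.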